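Here is the step on the board, and we read it from the left: `C[C@H:7]1[CH:6]=[C:8](Cl)[CH2:3][N:9]=[N:2]1>>C/[CH:7]=[CH:6]/[C:8](Cl)=[CH2:3].[N:9]#[N:2]`.

The forecaster reasoned that the nitrogen-nitrogen double bond would become a triple bond in a very stable small molecule, and that the diene would gain conjugation. The forecaster concluded that the driving force would be enormous.

The step drawn here, read from left to right, is a retro-Diels-Alder loss of dinitrogen from a 3,6-dihydropyridazine to a diene.

Before we go on with that reasoning, let us walk through the drawing. The ring on the left has six atoms. Going round it we meet C7, C6, C8, C3, N9 and N2. C7 bears the methyl group, C8 bears the chlorine, and C3 is a methylene carbon. Two bonds break, C7-N2 and C3-N9. C7-C6 rises to a double bond, C8-C3 rises to a double bond, and C6-C8 drops to a single bond. N9-N2 ends as the triple bond of dinitrogen. On the right we have a chlorinated diene with the methyl group at one end.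

We keep the numbers covered for now and stay with the forecast. The forecaster expected a step this strongly downhill to have an early transition state, one that would resemble the reactant much more than the products. The two breaking bonds should be stretched beyond their equilibrium lengths while the ring would still be recognizable. The forecaster reasoned that the nitrogen triple bond would already be developing at the saddle point, and that the barrier would be lower for it. The forecaster expected the substituents to break the symmetry slightly. It reasoned that any partial positive or radical character would be better stabilized at the secondary C7 than at the primary C3. The forecaster concluded that C7-N2 should be the longer of the two bonds and the more advanced. The two distances should differ by a small amount.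

Now we uncover the calculation, and we begin at the saddle point itself. The optimised saddle structure has a single imaginary frequency of 516i cm-1. The path has a single stage.

We look at the methyl-bearing end of the ring. The optimised structures give C7-N2 at 1.51 Å at the reactant end of the path and C7-N2 at 1.84 Å at the transition state. The forecast of 2.18 Å for C7-N2 is 0.34 Å longer than the calculated value.

We move across to the methylene end. The same pair of structures has C3-N9 at 1.50 Å at the reactant end of the path and C3-N9 at 1.81 Å at the transition state. The forecast of 2.08 Å for C3-N9 is 0.27 Å longer than the calculated value.

We want to know next how much bonding remains in each bond, and the charges are IAO charges and the bond orders are of Wiberg's kind, in the IAO basis, at B3LYP-D3(BJ)/def2-SVP. The breaking pair carries a C7-N2 bond order of 0.57 at the transition state and a C3-N9 bond order of 0.61. Around the carbons we read a C7-C6 bond order of 1.26, a C8-C3 bond order of 1.25 and a C6-C8 bond order of 1.55. Between the nitrogens we find an N9-N2 bond order of 2.34. For the step as a whole the calculation assigns a synchronicity of 0.96 at the transition state.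

How far along is the step at its saddle point? C7-N2 has covered 39% of the way to its product bond order at the transition state, and C3-N9 has covered 36% of the way to its product bond order. On average the two breaking bonds stand at 38% of their change in bond order. The blind forecast that the transition state would be early holds: the saddle point is early.

That leaves the energies on the board. What follows is electronic energy at ωB97M-V/def2-TZVP on geometries from B3LYP-D3(BJ)/def2-SVP in the gas phase wherever nothing else is named, with each barrier counted from the minimum at the reactant end of the path. Over the whole step the calculation reports a -36.7 kcal/mol reaction energy in electronic energy between the minima at the two ends of the path at ωB97M-V/def2-TZVP//B3LYP-D3(BJ)/def2-SVP in the gas phase.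

How high is the climb to the saddle point? In the calculation, keeping the structures of the saddle point and of the minima on both sides as B3LYP-D3(BJ)/def2-SVP gave them, the barrier in electronic energy above the minimum at the reactant end of the path in the gas phase is 8.8 kcal/mol at B3LYP-D3(BJ)/def2-SVP, 7.9 kcal/mol at B3LYP/6-31G(d), 12.5 kcal/mol at ωB97X-D/6-311+G(d,p), 14.2 kcal/mol at ωB97X-D/def2-SVP and 11.9 kcal/mol at ωB97M-V/def2-TZVP. The blind forecast of 29.0 kcal/mol for the barrier in electronic energy above the minimum at the reactant end of the path at ωB97M-V/def2-TZVP//B3LYP-D3(BJ)/def2-SVP in the gas phase lies 17.1 kcal/mol over the calculated value.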